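The diene `C[C:1]1=[CH:7][CH:6]=[CH:4]C1` is a five-membered carbocycle whose diene unit runs from C1 through C7 and C6 to C4. C1 carries a methyl group, C4 carries only a hydrogen, and a ring methylene joins the two termini. The partner `FC(F)(F)[CH:8]=[O:5]` is an aldehyde: its carbonyl carbon C8 bears a hydrogen and a trifluoromethyl group and is doubly bonded to O5. A cycloaddition across the carbonyl group can join these ends in two ways. In the meta pairing, drawn for one member as `C[C:1]1=[CH:7][CH:6]=[CH:4]C1.FC(F)(F)[CH:8]=[O:5]>>C[C@:1]12C[C@H:4]([CH:6]=[CH:7]1)[C@H:8](C(F)(F)F)[O:5]2`, C4-C8 forms and C1-O5 forms. In the ortho pairing, drawn as `C[C:1]1=[CH:7][CH:6]=[CH:4]C1.FC(F)(F)[CH:8]=[O:5]>>C[C@@:1]12C[C@@H:4]([CH:6]=[CH:7]1)[O:5][C@H:8]2C(F)(F)F`, C1-C8 forms and C4-O5 forms. In both pairings the bond between C6 and C7 rises to a double bond while C1-C7, C4-C6 and C8-O5 drop to single bonds, and the reacting atoms form a ring of six atoms at the transition state. Each pairing comes in an endo and an exo arrangement, which gives four paths from the same two molecules.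

From the structures alone the forecaster reasoned that the methyl group would push electron density toward the far terminus of the diene. It reasoned that the carbonyl carbon would be the accepting end of the aldehyde, so that the meta pairing should be the electronically matched one. The ortho pairing was expected to build a quaternary centre next to the trifluoromethyl group at extra cost, and both meta paths should therefore come below both ortho paths. The forecaster thought that the trifluoromethyl group would offer the diene no stabilising overlap in the endo arrangement. Within each pairing the exo path should then have the slightly smaller barrier, with the endo ortho path expected to be the highest of the four.

For the energies, barriers are counted from the separated molecules; unless something else is named they are given in electronic energy, in the gas phase, at ωB97M-V/def2-TZVP//B3LYP-D3(BJ)/def2-SVP. On the order of the four barriers, the blind forecast that the barriers would rise in the order the exo meta path, the endo meta path, the exo ortho path and the endo ortho path does not hold: in rising order of the barrier in electronic energy above the separated molecules at ωB97M-V/def2-TZVP//B3LYP-D3(BJ)/def2-SVP in the gas phase: the endo meta path, 6.8 kcal/mol; the exo meta path, 8.6 kcal/mol; the endo ortho path, 10.5 kcal/mol; the exo ortho path, 13.9 kcal/mol. For the two meta paths, the barrier in electronic energy above the separated molecules at ωB97M-V/def2-TZVP//B3LYP-D3(BJ)/def2-SVP in the gas phase of the exo meta path lies 1.8 kcal/mol above that of the endo meta path, and the endo meta path is favoured over the exo meta path, of the paths computed. The spread over the four paths comes to a range of 7.1 kcal/mol between the lowest and the highest value of the barrier in electronic energy above the separated molecules at ωB97M-V/def2-TZVP//B3LYP-D3(BJ)/def2-SVP in the gas phase in the series.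

The transition states can then be set side by side; by bond order is meant the Wiberg bond order in the IAO basis, by charge the IAO charge, at B3LYP-D3(BJ)/def2-SVP. In the endo meta case C4-C8 is further along than C1-O5 at the transition state of the endo meta path, and the transition state of the endo meta path is early. Its exo counterpart is described the same way: at the transition state of the exo meta path, C1-O5 is less advanced than C4-C8, and the transition state of the exo meta path is early. For the ortho pairing, the transition state of the endo ortho path is central, and the transition state of the exo ortho path is central. The evenness of bond formation is given as a synchronicity, in rising order of the synchronicity at the transition state: the endo meta path, 0.68, and the exo meta path, 0.68, about the same; the endo ortho path, 0.81, and the exo ortho path, 0.84, about the same. The oxygen atom carries negative charge in all four saddle points, in rising order of the charge on O5 at the transition state: the endo meta path, -0.49 e, and the exo meta path, -0.49 e, about the same; the endo ortho path, -0.46 e, and the exo ortho path, -0.45 e, about the same. Does the charge on O5 go along with the barrier here? Among the four paths, in every pair that differs in both, the lower barrier in electronic energy above the separated molecules at ωB97M-V/def2-TZVP//B3LYP-D3(BJ)/def2-SVP in the gas phase goes with the more negative charge on O5 at the transition state; in two further pairs the barrier differs though that charge does not.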